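What I check in any drawing is what hangs on the atoms that will react, and here that means a methoxymethyl group on one partner and a trifluoromethyl group on the other: `COC/[CH:2]=[S+:6]/[O-:8].FC(F)(F)[C:3]#[CH:9]>>COC[C@H:2]1[S:6][O:8][CH:9]=[C:3]1C(F)(F)F`. As drawn, from left to right, this step is a 1,3-dipolar cycloaddition of a sulfine (a thiocarbonyl oxide) to an alkyne.

Take the sulfine, `COC/[CH:2]=[S+:6]/[O-:8]`, from its carbon end. C2 carries one hydrogen and the methoxymethyl group, which is joined through its methylene carbon. The ether oxygen of that group stands two bonds away from C2. C2 is double bonded to S6, which has the formal plus charge, and S6 is joined to O8, which has the formal minus charge. S6 bears no other group, and neither does O8. Those three atoms are the working part of this molecule.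

The alkyne, `[CH:9]#[C:3]C(F)(F)F`, is a small molecule. C3 bears the trifluoromethyl group and C9 bears one hydrogen. The three fluorine atoms sit on the carbon attached to C3, and none of them sits on a reacting atom itself.

Now the bonds. Two bonds form in this step. C2-C3 joins the carbon end of the sulfine to the alkyne carbon with the trifluoromethyl group, and O8-C9 joins the oxygen end to the alkyne carbon with the hydrogen. The two groups therefore end up on neighbouring atoms of the product, `COC[C@H:2]1[S:6][O:8][CH:9]=[C:3]1C(F)(F)F`. C2-S6 drops to a single bond. C3-C9 is drawn triple in the alkyne and double in the product. The formal charges on S6 and O8 are gone in the product, where these two atoms remain joined.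

The ring of the product runs from C2 through S6, O8, C9 and C3 back to C2. C2 is now a stereocentre, drawn with one configuration, and it carries its hydrogen, the methoxymethyl group, S6 and C3. C9 keeps its hydrogen and now has O8 on it. C3 keeps the trifluoromethyl group. Both groups come through the step unchanged as drawn. At the saddle point the reacting atoms form a ring of five atoms.

Energies are electronic, at B3LYP-D3(BJ)/def2-SVP in the gas phase, counted from the complex of the two partners; how far a bond has come means the share made of its change in Wiberg bond order between the path's two ends. The step has a barrier of 13.3 kcal/mol and a reaction energy of -63.8 kcal/mol. The saddle point in numbers: C2-C3 2.37 Å (bond order 0.27) and O8-C9 2.02 Å (bond order 0.36). The 405 steps of its class, computed alike, have a median of 30% for how far the two forming bonds have come at the saddle point, and eight of ten lie between 28% and 31%; here it is 28% on the mean: this step lies at the lower edge of that span, within a point of its end. Cut in two at their median reaction energy, -57.5 kcal/mol, these steps stand so: the more downhill half has its saddle points at a median of 29%, the other half at 30%: within a point of each other: in this class the two halves do not part; this step is of the more downhill half. Beside two other classes computed alike, from the most downhill on, each with its median reaction energy and the median of how far the bonds have come at its saddle points: this step's own class, 405 steps: -57.5 kcal/mol, 30%; 415 steps of the kind a 1,3-dipolar cycloaddition of a nitrone to an alkene: -20.9 kcal/mol, 39%; 90 steps of the kind a retro-Diels-Alder loss of an alkyne from a 7-oxanorbornadiene to a furan: +11.2 kcal/mol, 60%. Eight of ten or more of the steps of this step's class keep within 2 points of its median; allow for as much on a next step of the class. The def2-SVP basis is too small for the bonds of oxidised sulfur. On the same geometries the more reliable ωB97M-V/def2-TZVP gives this step a barrier of 20.6 kcal/mol and a reaction energy of -53.4 kcal/mol. At ωB97M-V/def2-TZVP the median reaction energy for this step's class would be about -50 kcal/mol in place of -57.5 kcal/mol.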